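How far along its path does the saddle point of this step lie, and does that go with other steps of its kind?

Let us take it slowly. Start at the reactant end of the path, before any bond has started to change, and read the left side of this reaction: `C=CC[N+:7](=[CH2:2])[O-:8].COC[CH:1]=[CH2:6]>>C=CC[N:7]1[CH2:2][C@@H:1](COC)[CH2:6][O:8]1`. The step drawn here, read from left to right, is a 1,3-dipolar cycloaddition of a nitrone to an alkene.

The nitrone is the molecule written on the left. Its centre is N7, which carries a formal positive charge and has three neighbours. One neighbour is O8, joined by a single bond and bearing a formal negative charge. Another is C2, joined by a double bond; C2 is a methylene end with hydrogens as its only other substituents. The third neighbour is the methylene carbon of an allyl group, and that group ends in a carbon-carbon double bond of its own. The alkene partner is an allyl methyl ether. Its reacting double bond is C1-C6. C6 is a methylene end that bears hydrogens alone. C1 carries one hydrogen and a methoxymethyl group, whose methylene stands next to C1 and whose ether oxygen carries the methyl group.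

Now walk along to the product end. Two bonds form: C2-C1 joins the methylene end of the nitrone to the substituted carbon of the alkene, and O8-C6 joins the oxygen to the methylene end of the alkene. C2-N7 drops to a single bond. C1-C6 drops to a single bond. N7 and O8 stay joined, drawn with a single bond on both sides of the reaction, and the drawn product carries no formal charges on them. Read round the product and you pass N7, C2, C1, C6 and O8 and return to N7: a ring of five atoms. N7 still bears the allyl group, whose double bond is drawn unchanged. C1 bears the methoxymethyl group and is a stereocentre as drawn, with C2 and C6 as its ring neighbours.

Between these two ends lies the saddle point. The transition state is endo, and its reacting atoms form a ring of five atoms.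

Energies are electronic, at B3LYP-D3(BJ)/def2-SVP in the gas phase, counted from the complex of the two partners; how far a bond has come means the share made of its change in Wiberg bond order between the path's two ends. This step's barrier is 12.9 kcal/mol and its reaction energy -23.3 kcal/mol. The saddle point has C2-C1 at 2.17 Å (bond order 0.40) and O8-C6 at 2.09 Å (bond order 0.38). There the two forming bonds have come 39% of their way on the mean; in its class, 415 steps computed alike, the median is 39% and eight of ten lie between 30% and 42%: this step lies inside that span. Cut in two at their median reaction energy, -20.9 kcal/mol, these steps part so: the more downhill half has its saddle points at a median of 37%, the other half at 41%: in this class the bonds have come less far at the saddle points of the more downhill steps; this step is of the more downhill half. Its class beside two others computed alike, in the order of their median reaction energies; each gives that median and the median of how far the bonds have come at the saddle points: 273 steps of the kind a 1,3-dipolar cycloaddition of a nitrile imine to an alkene: -56.0 kcal/mol, 23%; this step's own class, 415 steps: -20.9 kcal/mol, 39%; 90 steps of the kind a retro-Diels-Alder loss of an alkyne from a 7-oxanorbornadiene to a furan: +11.2 kcal/mol, 60%. Eight of ten or more of the steps of this step's class keep within 9 points of its median; allow for as much on a next step of the class; less far the more downhill that next step is.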